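The question is what barriers the rearrangement of `[CH2:3]=[C:8]([CH2:1][O:9][C:4](=[CH2:5])OC)OC(F)(F)F` shows through a chair and through a boat transition state, and in what the two transition states differ.

In the reactant, a methoxy group and the oxygen O9 sit on C4, and C4 is joined to the methylene end C5 by a double bond. O9 leads through the methylene carbon C1 to C8, which bears a trifluoromethoxy group and is joined to the second methylene end C3 by a double bond. Both substituents stand on the central atoms of the three-atom halves C5, C4, O9 and C1, C8, C3, and the termini C1, C3 and C5 carry hydrogen alone.

The reaction to follow is `CO[C:4]([O:9][CH2:1][C:8](OC(F)(F)F)=[CH2:3])=[CH2:5]>>CO[C:4](=[O:9])[CH2:5][CH2:3][C:8](OC(F)(F)F)=[CH2:1]`. C5-C3 forms and O9-C1 breaks. C4-O9 rises to a double bond, and C1-C8 rises to a double bond. C5-C4 drops to a single bond, and C8-C3 drops to a single bond. The product has an ester group at C4 and keeps the trifluoromethoxy group on C8.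

The fork here lies in shape alone. The reacting atoms C5, C4, O9, C1, C8 and C3 form a ring of six atoms at the transition state, both paths make and break the same bonds, and the paths go by the names chair and boat.

The forecaster reasoned that a chair keeps the two developing termini staggered and avoids eclipsing. It reasoned that a boat forces that eclipsing on the ring. The forecaster thought that the methoxy and trifluoromethoxy groups would point outward from the forming ring in either shape. It judged that these two groups would give no reason to prefer the boat. The forecaster expected that their electronic effects would lower both barriers nearly equally. It reasoned that unsubstituted termini would neither offset the chair advantage nor enlarge it. The forecaster expected that the chair path would have the lower barrier, and it expected a gap of ordinary size for an open-chain system.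

As to the convention for the energies, the level is ωB97M-V/def2-TZVP//B3LYP-D3(BJ)/def2-SVP in the gas phase and the energies are given in electronic energy, unless something else is named; a barrier is counted from the reactant at its lowest located minimum. On the order of the two paths, the blind forecast that the chair path would have the lower barrier holds: the barrier in electronic energy above the reactant at its lowest located minimum at ωB97M-V/def2-TZVP//B3LYP-D3(BJ)/def2-SVP in the gas phase on the chair path, 26.0 kcal/mol, is lower than that on the boat path, 28.6 kcal/mol. The blind forecast of 3.5 kcal/mol for the gap by which the chair path would lie below the other, both barriers taken in electronic energy above the reactant at its lowest located minimum at ωB97M-V/def2-TZVP//B3LYP-D3(BJ)/def2-SVP in the gas phase, came out 0.9 kcal/mol too large, which counts as a hit.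

In the direct comparison, the barrier in electronic energy above the reactant at its lowest located minimum at ωB97M-V/def2-TZVP//B3LYP-D3(BJ)/def2-SVP in the gas phase of the boat path lies 2.6 kcal/mol above that of the chair path. The chair path is favoured over the boat path, of the paths computed. For comparison, the barrier in electronic energy above the reactant at its lowest located minimum at B3LYP-D3(BJ)/def2-SVP in the gas phase on the boat path, 23.6 kcal/mol, is higher than that on the chair path, 22.0 kcal/mol. Both paths end in `C=C(CCC(=O)OC)OC(F)(F)F`, and the reaction energy in electronic energy between the separate, relaxed molecules of the two sides at ωB97M-V/def2-TZVP//B3LYP-D3(BJ)/def2-SVP in the gas phase on the chair path, -39.1 kcal/mol, and that on the boat path, -39.1 kcal/mol, are about the same.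

What do the two saddle points look like? For this analysis, by bond order is meant the Wiberg bond order in the IAO basis, by charge the IAO charge, at B3LYP-D3(BJ)/def2-SVP. The chair saddle point has lengths of 2.40 Å for C5-C3 and 1.82 Å for O9-C1 at the chair transition state. The boat saddle point has lengths of 2.47 Å for C5-C3 and 1.84 Å for O9-C1 at the boat transition state. Setting the forming bond of the two side by side, C5-C3 at the boat transition state, 2.47 Å, is longer than that bond at the chair transition state, 2.40 Å.

Where on the path do the saddle points stand? The transition state is early in both paths.

How far have the two bonds come at each saddle point? At the chair transition state, C5-C3 is less advanced than O9-C1, and at the boat transition state, O9-C1 is further along than C5-C3.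

The next atom to compare is C5, the methylene end that takes up the new bond. The calculation assigns -0.35 e on C5 at the chair transition state, beside -0.37 e on C5 at the boat transition state. Elsewhere in the six-atom ring, the two paths are about the same in the O9-C1 distance, the charge on O9, the charge on C1 and the charge on C3, all at the transition state.

Does the C5-C3 distance at the transition state go along with the barrier here?

In this pair the lower barrier in electronic energy above the reactant at its lowest located minimum at ωB97M-V/def2-TZVP//B3LYP-D3(BJ)/def2-SVP in the gas phase goes with the shorter C5-C3 distance at the transition state.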